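`CO[C:4](=[CH2:2])[O:9][CH2:5][C:7](C(=O)N(C)C)=[CH2:3]`

Let us put the ring of six atoms on the board: C2, C4, O9, C5, C7 and C3. In the drawn reactant, C2 and C4 share a double bond, C4 carries O9 and a methoxy group, O9 is tied to the methylene carbon C5, C5 is tied to C7, and C7 shares a double bond with C3. Across this ring, C2-C3 forms and O9-C5 breaks. C4-O9 rises to a double bond and C5-C7 rises to a double bond, while C2-C4 drops to a single bond and C7-C3 drops to a single bond.

We now make one change. On C7, one reactant, `[CH2:2]=[C:4](OC)[O:9][CH2:5][C:7](=[CH2:3])C(=O)N(C)C`, carries the dimethylcarbamoyl group and the other, `[CH2:3]=[C:7](CCC)[CH2:5][O:9][C:4](=[CH2:2])OC`, carries the propyl group. Nothing else in the two molecules differs. C7 itself keeps its neighbours: it stands in the ring between C3, which gains a bond, and C5, which loses one. Two questions go up on the board. How high is the barrier in each member? And how far have the new bond at C3 and the old bond at C5 come in each?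

What follows is electronic energy at ωB97M-V/def2-TZVP on geometries from B3LYP-D3(BJ)/def2-SVP in the gas phase wherever nothing else is named, with each barrier counted from the reactant at its lowest located minimum. In the calculation, going from the dimethylcarbamoyl member to the propyl member raises the barrier in electronic energy above the reactant at its lowest located minimum at ωB97M-V/def2-TZVP//B3LYP-D3(BJ)/def2-SVP in the gas phase by 4.5 kcal/mol, from 24.3 kcal/mol to 28.8 kcal/mol.

Now to the transition state of each member, where the calculation has the six reacting atoms in a boat. By bond order is meant the Wiberg bond order in the IAO basis, by charge the IAO charge, at B3LYP-D3(BJ)/def2-SVP. C3 sits directly on C7. How far has C2-C3 come? The share of its change in bond order that C2-C3 has made at the transition state of the dimethylcarbamoyl member, 37%, is larger than that at the transition state of the propyl member, 23%. C5 sits on the other side of C7. How far has O9-C5 gone? The share of its change in bond order that O9-C5 has made at the transition state of the propyl member, 50%, is larger than that at the transition state of the dimethylcarbamoyl member, 35%. And how do the two bonds stand to each other within one member? At the transition state of the dimethylcarbamoyl member, C2-C3 and O9-C5 are about equally far along, and O9-C5 is further along than C2-C3 at the transition state of the propyl member. Placed on the path from reactant to product, the transition state is early in both members.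

Each member ends as a methyl ester with a double bond between C7 and C5. What is the energy of the whole step? In the calculation, the reaction energy in electronic energy between the separate, relaxed molecules of the two sides at ωB97M-V/def2-TZVP//B3LYP-D3(BJ)/def2-SVP in the gas phase for the propyl member, -37.2 kcal/mol, is higher than that for the dimethylcarbamoyl member, -39.1 kcal/mol.

Back at the transition state, we read the charges around the ring. At the ends of the new bond, the two members are about the same in the charge on C2 and the charge on C3, all at the transition state. The atoms of the breaking bond come next. On the oxygen, the charge on O9 at the transition state of the propyl member, -0.44 e, is more negative than that at the transition state of the dimethylcarbamoyl member, -0.40 e. On the carbon, the charge on C5 at the transition state of the dimethylcarbamoyl member, -0.07 e, is more positive than that at the transition state of the propyl member, -0.11 e.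

Does the charge on C5 at the transition state go along with the barrier in this pair?

In this pair the lower barrier in electronic energy above the reactant at its lowest located minimum at ωB97M-V/def2-TZVP//B3LYP-D3(BJ)/def2-SVP in the gas phase goes with the less negative charge on C5 at the transition state.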